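In `C[N:2]1[C:5](=[O:3])[C:6](=O)[CH:9]=[C:4]1C(F)(F)F>>C/[N:2]=[C:4](\C(F)(F)F)[CH:9]=[C:6]=O.[C-:5]#[O+:3]`, the bonds that have to break are N2-C5 and C5-C6, and no new bond has to be made. The step drawn here, read from left to right, is a loss of carbon monoxide from a pyrrole-2,3-dione to an imidoylketene. The reactant `C[N:2]1[C:5](=[O:3])[C:6](=O)[CH:9]=[C:4]1C(F)(F)F` is a five-membered ring of N2, C5, C6, C9 and C4. N2 carries a methyl group. C5 holds O3 as a carbonyl oxygen, and C6 carries a carbonyl oxygen of its own. C9 carries one hydrogen and is double-bonded to C4, which also bears the trifluoromethyl group. Breaking N2-C5 and C5-C6 takes C5 out of the ring with O3 still on it. That pair leaves as `[C-:5]#[O+:3]`, where C5-O3 is a triple bond as drawn, with a formal minus charge on C5 and a formal plus charge on O3. The ring opens to the chain `C/[N:2]=[C:4](/[CH:9]=[C:6]=O)C(F)(F)F`. In this chain N2-C4 rises to a double bond, C9-C4 drops to a single bond, and C6-C9 rises to a double bond. C6 ends with two double bonds, one to C9 and one to its oxygen, while N2 has two neighbours, its methyl carbon and C4. No structure was relaxed in a solvent model: each such model acts on the gas-phase geometries as they are; the barriers told here are electronic energies, all at B3LYP-D3(BJ)/def2-SVP; every barrier is taken from the reactant at its lowest located minimum. From the gas phase to a conductor-like polarizable continuum model of toluene this step's barrier goes from 43.2 kcal/mol to 45.5 kcal/mol: a change of +2.3 kcal/mol. Taking the 245 counted steps of the class together, eight of ten shifts lie from +2.1 kcal/mol to +3.2 kcal/mol, around a median of +2.8 kcal/mol; this step, itself counted, lies within that span. As for a further step of this class, the class's rule gives that step's barrier in the conductor-like model of toluene as the one in the gas phase plus 2.8 kcal/mol; the margin that goes with the estimate is 0.7 kcal/mol (so far does the span reach from its median); the margin takes up the spread of the shift: how near a continuum model comes to a real solvent is another matter. With this step's own numbers the rule reads 43.2 kcal/mol plus 2.8 kcal/mol, or 46.0 kcal/mol, beside 45.5 kcal/mol computed in the conductor-like model of toluene, a distance of 0.5 kcal/mol, inside the margin; with nothing added the gap would be 2.3 kcal/mol.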